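`CCOC(=O)[C:8]1=[CH:7][CH2:9][S:5](=O)(=O)[CH2:10][CH:2]=[C:1]1C>>CCOC(=O)/[C:8]([CH:7]=[CH2:9])=[C:1](\C)[CH:2]=[CH2:10].O=[S:5]=O`

`COC[C:8]1=[CH:7][CH2:9][S:5](=O)(=O)[CH2:10][CH:2]=[C:1]1C>>COC/[C:8]([CH:7]=[CH2:9])=[C:1](\C)[CH:2]=[CH2:10].O=[S:5]=O`

The two reactions drawn here belong to one class: read from left to right, each is a cheletropic loss of sulfur dioxide from a 2,7-dihydrothiepine 1,1-dioxide to a hexa-1,3,5-triene whose middle double bond is cis along the chain.

The one change between the two structures is the group on C8: the ethoxycarbonyl member carries an ester group there, joined through its carbonyl carbon, and the methoxymethyl member carries a methylene carbon bearing a methoxy group. Everything else in the two starting molecules is identical. Each is a seven-membered ring made of S5, C9, C7, C8, C1, C2 and C10. S5 bears two oxygens and sits between the methylene carbons C9 and C10. C7 and C8 are joined by a ring double bond, C1 and C2 by another, and a single bond links C8 to C1, which carries a methyl group.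

In both reactions the two bonds from sulfur to carbon, C9-S5 and C10-S5, break, and S5 leaves the ring with its two oxygens. No new bond joins atoms that were apart in the starting ring. The double bonds of the carbon chain change places. C9-C7 rises to a double bond, C8-C1 rises to a double bond and C2-C10 rises to a double bond. C7-C8 drops to a single bond and C1-C2 drops to a single bond.

The changed group sits on C8, the atom shared by C7-C8 and C8-C1. C8 has no bond to sulfur: C7 stands between C8 and C9, and C1 and C2 stand between C8 and C10. The products are sulfur dioxide and, from each member, an open chain running C9, C7, C8, C1, C2, C10, with the methyl group on C1 and the changed group on C8.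

At 1.0 kcal/mol or less a gap counts as too close to call; the geometries come from B3LYP-D3(BJ)/def2-SVP for both levels; every barrier below is an electronic energy in the gas phase; a barrier means, for both members, the height above the reactant at its lowest located minimum. At M06-2X/def2-TZVP the calculation gives 36.8 kcal/mol for the ethoxycarbonyl member and 37.9 kcal/mol for the methoxymethyl member, a gap of 1.1 kcal/mol with the ethoxycarbonyl member as the lower. The ethoxycarbonyl member's barrier stands at 39.8 kcal/mol and the methoxymethyl member's at 40.5 kcal/mol at ωB97M-V/def2-TZVP; with 0.7 kcal/mol between the two, the barriers are too close to call. The change from M06-2X/def2-TZVP to ωB97M-V/def2-TZVP moves the ethoxycarbonyl member's barrier by +3.0 kcal/mol and the methoxymethyl member's by +2.6 kcal/mol: the gap (the methoxymethyl member's barrier less the ethoxycarbonyl member's) goes from +1.1 kcal/mol to +0.7 kcal/mol and so moves by 0.4 kcal/mol. Among 128 counted pairs that 92 reactions of the class form, the median size of a barrier's move is 2.8 kcal/mol, that of a gap's move 0.1 kcal/mol; 0.2 kcal/mol or less is the move of eight gaps in ten; 71 of the pairs have a gap that is called at M06-2X/def2-TZVP: at ωB97M-V/def2-TZVP the order is kept in 66 of these, turned round in none and too close to call in 5; this pair is one of those counted. As for a further pair of this class, take the gap at M06-2X/def2-TZVP as the estimate of the gap at ωB97M-V/def2-TZVP, usually to within 0.2 kcal/mol; against a gap's 0.1 kcal/mol, a barrier's own median move is 2.8 kcal/mol: twice as much or more; these numbers leave aside how near either level comes to the truth. With 0.4 kcal/mol, the move of this pair's gap lies beyond the allowance of 0.2 kcal/mol; the pair's order, called at M06-2X/def2-TZVP, comes too close to call at ωB97M-V/def2-TZVP.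

How often such an estimate holds was counted on some computed cases of the class; for further cases it may hold less often.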